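Let us start with what the forecaster could see, and what not. It had the two drawn molecules, the product, the list of bonds that change, and the question. It had no energy, no distance and no charge from any calculation. We put the same drawings on the board: partner A is `C[Si](C)(C)[CH:3]=[N+:2]=[N-:8]`, which bears N2, C3 and N8, and partner B is `[CH:1]1=[CH:9]C1`, which bears C1 and C9. In partner A the trimethylsilyl group sits on C3, C3 is joined to N2, and N2 to the terminal N8. Partner B is a ring of three carbons with its double bond between C9 and C1. In the product C3-C9 forms and N8-C1 forms, so a new ring of five atoms closes, sharing the C9-C1 edge with the three-membered ring.

Now the reasoning from the drawings alone. The forecaster reasoned that the double bond of the small ring would react with unusual ease, since its carbons should find relief on the way to saturated carbons. It expected the climb to come out well under that of an ordinary alkene. For the two new bonds, the forecaster thought that the large silyl group on C3 would resist the approach to C9, so that the carbon-carbon contact should be the longer of the two. The forecaster pictured the terminal nitrogen as a small and compact atom, and it expected the nitrogen-carbon contact to be the shorter one. It also expected the two bonds to form without a great difference between them. Finally, the forecaster argued that a reaction releasing so much energy over so small a climb should have a saddle point close to the starting molecules.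

We turn to the geometry, where the reacting atoms form a ring of five atoms at the saddle point. For the carbon-carbon contact the optimised structure has a C3-C9 distance of 2.29 Å at the transition state. The forecast of 2.30 Å for C3-C9 is 0.01 Å longer than the calculated value and counts as a hit. At the nitrogen end we find an N8-C1 distance of 2.33 Å. On that second distance, the forecast of 2.20 Å for N8-C1 is 0.13 Å shorter than the calculated value and counts as a hit. For scale, the finished ring shows a C3-C9 distance of 1.52 Å at the product end of the path and an N8-C1 distance of 1.46 Å.

How far have the bonds come at that point? A word on terms: by bond order is meant the Wiberg bond order in the IAO basis, by charge the IAO charge, at B3LYP-D3(BJ)/def2-SVP. In the calculation, C3-C9 stands at 30% of its change in bond order at the transition state, and N8-C1 stands at 24% of its change in bond order. The bonds inside the partners are still close to hand on the board: we read C9-C1 with a bond order of 1.61 and N2-N8 with a bond order of 2.28. A little charge has moved between the molecules as well, for partner A has given up 0.12 e of charge at the transition state. As to the look of the saddle point, the blind forecast that the transition state would be early holds: the transition state is early.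

That leaves the energies, and we fix the convention once: energies are given in electronic energy with zero-point energy at M06-2X/def2-TZVP//B3LYP-D3(BJ)/def2-SVP in the gas phase, unless something else is named, and a barrier is counted from the complex of the two partners. What does it cost to bend each molecule into shape? Here the electronic distortion energy of partner B at B3LYP-D3(BJ)/def2-SVP in the gas phase, 6.8 kcal/mol, is smaller than that of partner A, 14.3 kcal/mol. The full ledger is one line on the board: the 14.3 kcal/mol of electronic energy to distort partner A, the 6.8 kcal/mol of electronic energy to distort partner B and the electronic interaction energy of -14.1 kcal/mol between them add up to the barrier of 7.0 kcal/mol in electronic energy above the separated molecules at B3LYP-D3(BJ)/def2-SVP in the gas phase. The far end of the path lies at a reaction energy of -45.8 kcal/mol in electronic energy with zero-point energy between the minima at the two ends of the path at M06-2X/def2-TZVP//B3LYP-D3(BJ)/def2-SVP in the gas phase. And the climb itself comes out as a barrier of 16.1 kcal/mol in electronic energy with zero-point energy above the complex of the two partners at M06-2X/def2-TZVP//B3LYP-D3(BJ)/def2-SVP in the gas phase. The blind forecast of 9.0 kcal/mol for the barrier in electronic energy with zero-point energy above the complex of the two partners at M06-2X/def2-TZVP//B3LYP-D3(BJ)/def2-SVP in the gas phase lies 7.1 kcal/mol under the calculated value.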